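Question: for the addition of `CC(=O)[CH:7]=[N+:3]=[N-:1]` to `[CH2:8]=[C:6](C)SC`, follow the ring closure along its computed path and say where the transition state lies, what the barrier is, and how the two new bonds develop.

The ring in which the bonds change has five atoms: N1, N3 and C7 from the diazo compound, C6 and C8 from the alkene. With labels the reaction is `CC(=O)[CH:7]=[N+:3]=[N-:1].CS[C:6](C)=[CH2:8]>>CS[C@@:6]1(C)[C@@H:7](C(C)=O)[N:3]=[N:1][CH2:8]1`. In `CC(=O)[CH:7]=[N+:3]=[N-:1]`, C7 bears one hydrogen and the acetyl group and is joined to N3, which carries the formal positive charge; N1 is the terminal nitrogen with the formal negative charge. In `CS[C:6](C)=[CH2:8]`, C6 bears a methyl group and the methylthio group, and C8 is the methylene end. Two bonds form. C7-C6 is a new bond between the acetyl-bearing carbon and the substituted alkene carbon. N1-C8 is a new bond between the terminal nitrogen and the methylene end. Within the partners, C7-N3 drops to a single bond and C6-C8 drops to a single bond. The product `CS[C@]1(C)CN=N[C@@H]1C(C)=O` is a five-membered ring in which the two nitrogen atoms remain doubly bonded as drawn and the formal charges are gone.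

Three things are open. Does the path hold an intermediate? Where on it does the transition state lie, and how high? How far has each of the two new bonds come at a given point?

On the number of stages, the path runs in one stage. Two conventions are needed for what comes next. For the energies, unless something else is named, an energy here is an electronic energy at B3LYP-D3(BJ)/def2-SVP in the gas phase, and a barrier is counted from the complex of the two partners. For the bonding measures, the charges are IAO charges and the bond orders are of Wiberg's kind, in the IAO basis.

Start on the reactant side and look at the two gaps that must close, the one between C7 and C6 and the one between N1 and C8: at 23% of the stretch of the path in which the bonds change the electronic energy at B3LYP-D3(BJ)/def2-SVP in the gas phase is 23.7 kcal/mol above the complex of the two partners, with C7-C6 at 2.52 Å (bond order 0.14), N1-C8 at 2.25 Å (0.19).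

The next thing to find is the top of the profile. In the calculation the transition state lies at 44% of the stretch of the path in which the bonds change, and judged by how far the bond changes have come, the transition state is central. What do the two gaps look like right there? The optimised saddle point supplies the values: at 44% of the stretch of the path in which the bonds change the electronic energy at B3LYP-D3(BJ)/def2-SVP in the gas phase is 28.4 kcal/mol above the complex of the two partners, with C7-C6 at 2.30 Å (bond order 0.34), N1-C8 at 2.05 Å (0.45).

How high is that in the two descriptions of the energy? The climb along the path itself is a 28.4 kcal/mol barrier in electronic energy above the complex of the two partners at B3LYP-D3(BJ)/def2-SVP in the gas phase. A single-point energy on the same geometries yields a 31.8 kcal/mol barrier in electronic energy above the complex of the two partners at ωB97M-V/def2-TZVP//B3LYP-D3(BJ)/def2-SVP in the gas phase.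

Where does each new bond pass the midpoint of its own change? For the carbon-carbon bond, C7-C6 reaches half of its change at 55% of the stretch of the path in which the bonds change. For the nitrogen-carbon bond, N1-C8 reaches half of its change at 48% of that stretch.

What remains is the product end of the stretch, where the five atoms are to be checked for a closed ring and the energy is to be set against the starting complex: at 99% of the stretch of the path in which the bonds change the electronic energy at B3LYP-D3(BJ)/def2-SVP in the gas phase is 4.1 kcal/mol below the complex of the two partners, with C7-C6 at 1.70 Å (bond order 0.88), N1-C8 at 1.53 Å (0.97).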